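`[OH+]=C(/[CH:6]=[CH:2]/F)/[CH:4]=[CH:3]/F`

Each of C2 and C3 carries one fluorine and one hydrogen, and the neighbouring carbons C6 and C4 carry one hydrogen each: `[OH+]=C(/[CH:6]=[CH:2]/F)/[CH:4]=[CH:3]/F>>OC1=[CH:4][C@H:3](F)[C@@H:2](F)[CH+:6]1`. The step drawn here, read from left to right, is a Nazarov cyclisation.

The reactant is a protonated ketone. Its central carbon, which has no label, bears an oxygen joined by a double bond, with one hydrogen on that oxygen and the formal positive charge on it. The same carbon bears two arms of two carbons each. One arm runs through C6 to C2, with a double bond between C6 and C2. The other runs through C4 to C3, with a double bond between C4 and C3. The two arms carry the same groups, and in each the fluorine is drawn trans to the central carbon across the double bond. C2 and C3 are the two chain ends, each bearing its fluorine. There is no other substituent anywhere in the molecule, and the inner carbons C6 and C4 bear nothing beyond their hydrogens.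

C2-C3 is the new bond, joining the two fluorine-bearing ends. C2-C6 drops to a single bond, and in the same step C4-C3 drops to a single bond. What is new in the product is a five-membered carbocycle made of the central carbon, C4, C3, C2 and C6. C2 and C3 are now neighbouring stereocentres, drawn with defined configuration. The oxygen is a neutral hydroxyl group on the central carbon, that carbon has a double bond to C4, and the formal positive charge stands on C6.

Electronic energies in the gas phase, barriers from the reactant at its lowest located minimum; both levels on geometries from B3LYP-D3(BJ)/def2-SVP. This step's barrier is 27.4 kcal/mol at B3LYP-D3(BJ)/def2-SVP and 26.5 kcal/mol at B3LYP-D3(BJ)/def2-TZVP: it moves by -0.9 kcal/mol. Eight of ten of the 133 steps of its class computed alike show a move between -1.4 kcal/mol and +0.2 kcal/mol, with a median of -0.4 kcal/mol: this step lies inside that span. The class's median move, -0.4 kcal/mol, is small: what counts on a next step of this class computed alike is the allowance: the barrier at B3LYP-D3(BJ)/def2-SVP with the median added came within 1.0 kcal/mol of the barrier at B3LYP-D3(BJ)/def2-TZVP in eight of ten or more of these steps. This step's own sum, 27.0 kcal/mol, misses its barrier at B3LYP-D3(BJ)/def2-TZVP by 0.5 kcal/mol: within the allowance; without the median added the miss is 0.9 kcal/mol; this step is one of the 133 steps counted.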